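Study notes on one step, drawn with labels: `CO[C@H]1C=C(CC[C@@:9]2([C@]3(CCCC([C@@H]3[C@@H](C(=O)[C@@H:4]2C)O)(C)C)C)[O:7][C:6](=[O:8])C)C(O1)=O>>[C:4]1(C(=O)[C@@H](O)[C@@H]2[C@](CCCC2(C)C)([C:9]=1CCC1C(O[C@H](C=1)OC)=O)C)C.[OH:8][C:6](=[O:7])C`

The forecaster reasoned that the step should be purely thermal in the gas phase, with no base or catalyst involved.

The drawing shows a loss of acetic acid from an acetate.

Reading the drawing: in the reactant, C9 carries the acetate through O7 and also the side chain, and its neighbour C4 carries H4, a methyl group and the ketone carbon. As drawn, O8-H4 forms, C9-O7 and C4-H4 break, C9-C4 turns into a double bond, O7-C6 becomes double and C6-O8 drops to a single bond. In the products, acetic acid bears the former H4 on O8, and the ring keeps its ketone beside the new double bond.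

The forecaster expected C9 to carry substantial positive charge at the saddle point as a tertiary centre. H4 was thought to be acidic beside the ketone. The forecaster expected the new double bond next to the ketone to add some driving force. It reasoned that the ketone should also slightly destabilise positive charge at nearby C9. The forecaster judged that the rigid ring framework might hinder ideal alignment of the acetate and H4. The forecaster concluded that the favourable points should count for slightly more than the unfavourable ones.

For the geometry, the forecaster expected C9-O7 to be greatly stretched at a tertiary centre with a cation-like transition state. It expected C4-H4 to be only moderately stretched. It reasoned that the acidity of H4 should let the proton move fairly readily. The hydrogen was thought to sit somewhat closer to C4 than to O8.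

Now the calculation.

The source of energies and geometries is OrbMol v2, which is a neural network potential. The potential approximates ωB97M-V in def2-TZVPD. The electronic energies were corrected by a small network taught on related steps at the potential's target DFT level.

For everything below, gas-phase electronic energy is meant, measured from the reactant-side minimum.

The step comes out with an activation barrier of 32.6 kcal/mol. The barrier rests on a single starting conformer.

The blind guess of 38.0 kcal/mol for the barrier was 5.4 kcal/mol too high.

For the overall balance, the calculation finds a reaction energy that comes to -5.1 kcal/mol between the minima at either end, the products staying together as one complex.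

Now the geometry, with the oxygen that receives the hydrogen. The saddle point has an O8-H4 length of 1.33 Å at the saddle point, and the product has O8-H4 of length 0.98 Å at the end of the path.

GFN2-xTB provided the bond orders, of Wiberg's kind.

For the three bonds that are drawn as made or broken, the saddle point shows O8-H4 with a bond order of 0.34 in the transition structure, C9-O7 with a bond order of 0.30 and C4-H4 with a bond order of 0.45. The three remaining bonds on my list appear in the same structure as C6-O8 with a bond order of 1.43, O7-C6 with a bond order of 1.47 and C9-C4 with a bond order of 1.23.

Back to lengths, with the bond to the acetate. The reactant has C9-O7 at 1.48 Å at the start of the path, and the saddle point has C9-O7 at 2.04 Å at the saddle.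

The forecast of 2.30 Å for C9-O7 proved 0.26 Å too long.

Last comes the bond that gives up the hydrogen. The reactant has a C4-H4 length of 1.09 Å in the path's first minimum, and the saddle point has C4-H4 of length 1.30 Å at the saddle.

The forecast of 1.30 Å for C4-H4 proved right to the printed digit. The electronic energies contain no zero-point energy, while a hydrogen moves in this step.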